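The ring of `C[c:10]1[n:4][n:8][cH:6][n:3][n:2]1` carries a methyl group on C10 and a hydrogen on C6, and each of these carbons has two ring nitrogens as neighbours. Its partner `FC(F)(F)[CH:1]=[CH2:7]` has a trifluoromethyl group on C1 and a methylene end at C7. As drawn, the two molecules combine in `C[c:10]1[n:4][n:8][cH:6][n:3][n:2]1.FC(F)(F)[CH:1]=[CH2:7]>>C[C@@:10]12[N:4]=[N:8][C@@H:6]([N:3]=[N:2]1)[CH2:7][C@@H:1]2C(F)(F)F`. As drawn, from left to right, this step is a Diels-Alder reaction of an azine with an alkene. C10-C1 and C6-C7 are the new bonds. C1-C7 drops to a single bond, while N2-N3 and N4-N8 rise to double bonds.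

The forecaster reasoned that the four ring nitrogens pulled electron density out of the ring and lowered its empty orbital. It reasoned that the trifluoromethyl group lowered the filled orbital of the alkene and weakened the key interaction. The forecaster expected a barrier above that of an unactivated alkene. The forecaster reasoned that the two new bonds would outweigh the two lost pi bonds and the weak stabilisation of the ring, and it expected an exothermic step.

How high, then, is the saddle point? For the energies that come next, energies are given in electronic energy at ωB97M-V/def2-TZVP//B3LYP-D3(BJ)/def2-SVP in the gas phase, unless something else is named, and a barrier is counted from the separated molecules. The calculation finds a barrier of 17.2 kcal/mol in electronic energy above the separated molecules at ωB97M-V/def2-TZVP//B3LYP-D3(BJ)/def2-SVP in the gas phase for this saddle point. The blind forecast of 22.0 kcal/mol for the barrier in electronic energy above the separated molecules at ωB97M-V/def2-TZVP//B3LYP-D3(BJ)/def2-SVP in the gas phase came out 4.8 kcal/mol too high.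

That count is one of several possible ones. A second starting point is available here. For the same saddle point, this second count yields a barrier of 21.3 kcal/mol in electronic energy above the complex of the two partners at ωB97M-V/def2-TZVP//B3LYP-D3(BJ)/def2-SVP in the gas phase.

The geometries can also stay fixed while the energies are evaluated anew. The barrier in electronic energy above the separated molecules in the gas phase, always with the saddle point and the minima on both sides as optimised at B3LYP-D3(BJ)/def2-SVP, comes to 12.3 kcal/mol at B3LYP-D3(BJ)/def2-SVP, 11.1 kcal/mol at B3LYP-D3(BJ)/6-31G(d), 17.3 kcal/mol at B3LYP-D3(BJ)/def2-TZVP, 9.1 kcal/mol at PBE0-D3(BJ)/def2-SVP and 17.2 kcal/mol at ωB97M-V/def2-TZVP. Three of these changes can be read one by one. First, in electronic energy in the gas phase, the change from B3LYP-D3(BJ)/def2-SVP to B3LYP-D3(BJ)/6-31G(d)//B3LYP-D3(BJ)/def2-SVP lowers the barrier, counted from the separated molecules, by 1.2 kcal/mol. Second, in electronic energy in the gas phase, the change from B3LYP-D3(BJ)/def2-SVP to B3LYP-D3(BJ)/def2-TZVP//B3LYP-D3(BJ)/def2-SVP raises the barrier, counted from the separated molecules, by 5.0 kcal/mol. Third, in electronic energy in the gas phase, the change from B3LYP-D3(BJ)/def2-SVP to PBE0-D3(BJ)/def2-SVP//B3LYP-D3(BJ)/def2-SVP lowers the barrier, counted from the separated molecules, by 3.2 kcal/mol.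

The step ends in the bicyclic adduct `C[C@]12N=N[C@H](C[C@@H]1C(F)(F)F)N=N2`. For the whole path, the calculation arrives at a reaction energy of -21.0 kcal/mol in electronic energy between the minima at the two ends of the path at ωB97M-V/def2-TZVP//B3LYP-D3(BJ)/def2-SVP in the gas phase. The geometry's own treatment gives a reaction energy of -16.7 kcal/mol in electronic energy between the minima at the two ends of the path at B3LYP-D3(BJ)/def2-SVP in the gas phase. A further figure for the step is a reaction energy of -25.1 kcal/mol in electronic energy between the separate, relaxed molecules of the two sides at ωB97M-V/def2-TZVP//B3LYP-D3(BJ)/def2-SVP in the gas phase. The blind forecast of -28.0 kcal/mol for the reaction energy in electronic energy between the separate, relaxed molecules of the two sides at ωB97M-V/def2-TZVP//B3LYP-D3(BJ)/def2-SVP in the gas phase came out 2.9 kcal/mol too low.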